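In `CC(=O)[C:2]1([Se@@:4](C)=[O:8])CC[CH2:6]1`, C2 is a carbon of a four-membered ring and carries two substituents: an acetyl group and Se4, which bears a methyl group and O8. C6 is the ring neighbour of C2 and carries H6, and the other two ring atoms are methylene carbons. The step as drawn is `CC(=O)[C:2]1([Se@@:4](C)=[O:8])CC[CH2:6]1>>CC(=O)[C:2]1=[CH:6]CC1.C[Se:4][OH:8]`. As drawn, from left to right, this step is a selenoxide syn elimination.

The drawing fixes what must change. H6-O8 forms, H6-C6 breaks and C2-Se4 breaks, while C6-C2 rises to a double bond and Se4-O8 drops to a single bond. The reacting atoms form a ring of five atoms at the transition state. The acetyl group remains on C2 in the four-membered ring of the product, and Se4 departs with its methyl group, O8 and H6.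

What should such a step cost? The forecaster reasoned that the four-membered ring would hold H6 close to syn with Se4. It expected little twisting to be needed. The acetyl group was expected to loosen the carbon-selenium bond. The forecaster also thought that conjugation of the new double bond with the carbonyl should help at the transition state. Placing a double bond in so small a ring was expected to add a cost at the transition state and in the product. The forecaster judged that the strong new oxygen-hydrogen bond and the loss of the weak selenium-oxygen double bond should outweigh that cost. The forecaster concluded that the reaction should run downhill, and that the barrier should rest on the same balance.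

The setting, unless another is named: electronic energy, ωB97M-V/def2-TZVP//B3LYP-D3(BJ)/def2-SVP, the gas phase, with a barrier measured from the reactant at its lowest located minimum. The calculation arrives at a barrier that comes to 28.5 kcal/mol above the reactant at its lowest located minimum, in electronic energy at ωB97M-V/def2-TZVP//B3LYP-D3(BJ)/def2-SVP in the gas phase. On the height of the saddle point, the blind forecast of 21.0 kcal/mol for the barrier in electronic energy above the reactant at its lowest located minimum at ωB97M-V/def2-TZVP//B3LYP-D3(BJ)/def2-SVP in the gas phase turned out 7.5 kcal/mol too low.

The same saddle point carries other numbers when the kind of energy changes. Zero-point energy is the vibrational energy that a molecule keeps even in its lowest state. With this term in place, the step has a barrier that comes to 25.0 kcal/mol above the reactant at its lowest located minimum, in electronic energy with zero-point energy at ωB97M-V/def2-TZVP//B3LYP-D3(BJ)/def2-SVP in the gas phase. Enthalpy comes next, with a barrier that comes to 24.9 kcal/mol above the reactant at its lowest located minimum, in enthalpy at ωB97M-V/def2-TZVP//B3LYP-D3(BJ)/def2-SVP in the gas phase. The harmonic free energy yields a barrier that comes to 24.7 kcal/mol above the reactant at its lowest located minimum, in free energy (harmonic, 1 atm) at ωB97M-V/def2-TZVP//B3LYP-D3(BJ)/def2-SVP in the gas phase. Treating the low modes after Grimme yields a barrier that comes to 24.8 kcal/mol above the reactant at its lowest located minimum, in free energy (low modes after Grimme, 1 atm) at ωB97M-V/def2-TZVP//B3LYP-D3(BJ)/def2-SVP in the gas phase. The other standard state comes with a barrier that comes to 24.7 kcal/mol above the reactant at its lowest located minimum, in free energy (harmonic, 1 M) at ωB97M-V/def2-TZVP//B3LYP-D3(BJ)/def2-SVP in the gas phase and a barrier that comes to 24.8 kcal/mol above the reactant at its lowest located minimum, in free energy (low modes after Grimme, 1 M) at ωB97M-V/def2-TZVP//B3LYP-D3(BJ)/def2-SVP in the gas phase.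

The path then ends on the product side. Its two ends show a -1.1 kcal/mol reaction energy between the minima at the two ends of the path, in electronic energy at ωB97M-V/def2-TZVP//B3LYP-D3(BJ)/def2-SVP in the gas phase. The level of the geometries has a -3.8 kcal/mol reaction energy between the minima at the two ends of the path, in electronic energy at B3LYP-D3(BJ)/def2-SVP in the gas phase. Separation of the molecules gives a 6.9 kcal/mol reaction energy between the separate, relaxed molecules of the two sides, in electronic energy at ωB97M-V/def2-TZVP//B3LYP-D3(BJ)/def2-SVP in the gas phase. The blind forecast of -4.0 kcal/mol for the reaction energy in electronic energy between the separate, relaxed molecules of the two sides at ωB97M-V/def2-TZVP//B3LYP-D3(BJ)/def2-SVP in the gas phase turned out 10.9 kcal/mol too low.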